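`COC[N:6]=[N+:1]=[N-:2].c1coc(C[C:9]#[CH:5])n1>>COC[n:6]1[n:1][n:2][c:9](Cc2ncco2)[cH:5]1`

`COC[N:6]=[N+:1]=[N-:2].COCC[C:9]#[CH:5]>>COCC[c:9]1[n:2][n:1][n:6](COC)[cH:5]1`

Taken from left to right as drawn, the one reaction is a 1,3-dipolar cycloaddition of an azide to an alkyne and so is the other.

Same in both: the left-hand side holds the azide with a methoxymethyl group on N6, plus a terminal alkyne with its hydrogen on C5 and its carbon chain on C9. Careful with the names here: that group on N6 belongs to both reactions, and the methoxymethyl member gets its name from a second methoxymethyl group, on the alkyne's chain. The right-hand side of each reaction is one molecule, a triazole, whose five-membered ring runs N6, N1, N2, C9, C5. Two new bonds close that ring, N6-C5 and N2-C9. No pair of atoms bonded on the left comes apart: C5-C9 is a triple bond on the left and a ring bond on the right, and N1-N2 passes from the azide chain into the ring. The formal charges on N1 and N2 are gone on the right. The changed group hangs on the methylene carbon bonded to C9: oxazol-2-yl in the oxazol-2-yl member, methoxymethyl in the methoxymethyl member. On both sides it is one carbon away from C9, on no atom whose bonds change and next to none.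

A difference of 1.0 kcal/mol or less is too close to call; above that, the lower reaction energy is the more negative or less positive one; what is compared throughout is the electronic reaction energy in the gas phase; a reaction energy is, for both members, the difference between the separate, relaxed molecules of the two sides, left-hand side subtracted from right-hand side; reactants and products keep the structures optimised at B3LYP-D3(BJ)/def2-SVP, at whichever level their energy is computed.

The reaction energies at B3LYP/def2-SVP are -71.8 kcal/mol (the oxazol-2-yl member) and -70.0 kcal/mol (the methoxymethyl member): the oxazol-2-yl member is lower in reaction energy by 1.8 kcal/mol.

At B3LYP-D3(BJ)/def2-SVP the reaction energy of the oxazol-2-yl member is -77.8 kcal/mol and that of the methoxymethyl member -76.0 kcal/mol, so that the oxazol-2-yl member lies 1.8 kcal/mol lower.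

The difference, the methoxymethyl member's reaction energy less the oxazol-2-yl member's, is what a formal exchange would cost or give: the methoxymethyl member's reaction forwards together with the oxazol-2-yl member's backwards.

As the level changes, the oxazol-2-yl member's reaction energy shifts by -6.0 kcal/mol, the methoxymethyl member's by -6.0 kcal/mol; the difference is +1.8 kcal/mol both times: unchanged to the tenth.

For this class the count runs over 420 pairs, which draw on 327 reactions: by size, reaction energies shift by 6.4 kcal/mol in the median and differences change by 0.5 kcal/mol; eight in ten differences change by no more than 1.0 kcal/mol; for the 267 pairs that can be ranked at B3LYP/def2-SVP, the ranking at B3LYP-D3(BJ)/def2-SVP is the same in 229, reversed in 3 and too close to call in 35; this pair was itself counted.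

For a pair of the class that was not counted, estimate the difference at B3LYP-D3(BJ)/def2-SVP by the one at B3LYP/def2-SVP; eight times out of ten the two lie within 1.0 kcal/mol; of the 267 ranked pairs the ranking survives in 229; the 0.5 kcal/mol of a difference compares with 6.4 kcal/mol for a reaction energy on its own: at least double; the accuracy of either level is not what these counts test.

The rule holds exactly here: the difference is the same to the tenth at both settings; and the oxazol-2-yl member keeps the lower reaction energy from B3LYP/def2-SVP to B3LYP-D3(BJ)/def2-SVP.

How often such an estimate holds was counted on some computed cases of the class; for further cases it may hold less often.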